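Question: how does the open-chain reactant `[H]/N=[C:9]([NH:2]N)\[C:5](N)=[CH:6]/N` close to the four-membered ring of `[H]/N=C1\[C-](N)[C@H](N)[N@@H+]1N`, and where on the way does the energy peak?

Start from the structures as drawn. C9 carries an imine nitrogen and is bonded both to C5 and to N2. N2 bears one hydrogen and a terminal amino group. C5 carries an amino group and is drawn with a double bond to C6, and C6 bears a hydrogen and an amino group of its own. In the product N2-C6 forms, so a ring of four atoms closes: C9, C5, C6 and N2. No bond breaks and no hydrogen moves. The drawing of the product therefore puts a positive formal charge on N2, which now has four bonds, and a negative formal charge on C5. C5-C6 drops to a single bond.

What would one expect from this alone? The forecaster reasoned that a ring of four atoms would pinch the angles at C9 and C5 already at the transition state. It reasoned that C6 should be a poor target for a nitrogen lone pair, since C6 belongs to an enamine and bears an amino group. The forecaster thought that the negative charge on C5 would find only limited relief through the imine at C9. The forecaster argued that a charge-separated product without any solvent should lie high above the neutral chain, so the barrier was expected to be high and the transition state was expected to be late. It pictured the pyramidalization at C6 and the making of the new bond as going along with each other, so the path should run in one stage.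

Now follow the path from the reactant end. Two conventions come in here: the level is B3LYP-D3(BJ)/def2-SVP in the gas phase and the energies are given in electronic energy, unless something else is named; a barrier is counted from the minimum at the reactant end of the path. Further, the bond orders are of Wiberg's kind, in the IAO basis and the charges are IAO charges.

The thing to watch is the gap between the hydrazine nitrogen and the enamine carbon. On the climb, 25% into the stretch of the path in which the bonds change, the electronic energy at B3LYP-D3(BJ)/def2-SVP in the gas phase stands at 51.4 kcal/mol above the minimum at the reactant end of the path; N2-C6 is 2.21 Å long (bond order 0.22).

Where is the top? The calculation gives this answer: the transition state lies at 40% of the stretch of the path in which the bonds change. The climb to it comes out as a barrier of 54.3 kcal/mol in electronic energy above the minimum at the reactant end of the path at B3LYP-D3(BJ)/def2-SVP in the gas phase. A second functional on the same geometries gives a barrier of 54.3 kcal/mol in electronic energy above the minimum at the reactant end of the path at ωB97M-V/def2-TZVP//B3LYP-D3(BJ)/def2-SVP in the gas phase. On the height: the blind forecast of 42.0 kcal/mol for the barrier in electronic energy above the minimum at the reactant end of the path at B3LYP-D3(BJ)/def2-SVP in the gas phase came out 12.3 kcal/mol too low. On the position of the top: the blind forecast that the transition state would be late does not hold: judged by how far the bond changes have come, the transition state is central.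

Beyond the top, look again at the same contact and at the energy that goes with it. There, 74% into the stretch of the path in which the bonds change, the electronic energy at B3LYP-D3(BJ)/def2-SVP in the gas phase stands at 50.0 kcal/mol above the minimum at the reactant end of the path; N2-C6 is 1.71 Å long (bond order 0.68).

On the shape of the path: the blind forecast that the path would run in one stage holds: the path has a single stage.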